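`C[C-:7]=[NH2+:4].CNC[CH3:1]`

The structures put a methyl group on the reacting carbon C7 and two hydrogens on its neighbour N4 in one molecule, and a methylene group next to the reacting carbon C1 in the other: `C[C-:7]=[NH2+:4].CNC[CH3:1]>>CNC[CH2:1][CH:7](C)[NH2:4]`. In this step, as in every member of its class, a carbon-carbon bond forms, a carbon-hydrogen bond forms, a carbon-hydrogen bond breaks and a carbon-nitrogen double bond becomes a single bond; the members are steps that start from two molecules, all from a public data set and recomputed here. For the class it counts which bonds change and which of them share an atom, nothing else in the molecules; no member has more than 10 non-hydrogen atoms. One molecule has three non-hydrogen atoms: the methyl carbon, C7 and N4. It is drawn with formal charges, minus on C7 and plus on N4, and C7-N4 is a double bond there. C7 holds only the methyl group and N4. The other molecule is a secondary amine with four non-hydrogen atoms. Its nitrogen bears one hydrogen, a methyl group and an ethyl group. C1 is the terminal carbon of that ethyl group, a methyl carbon with three hydrogens, and H1 is one of them. The methylene carbon beside C1 is the one bound to the amine nitrogen. C1-H1 breaks and C7-H1 forms, which places H1 on C7. In the same step C7-C1 forms and C7-N4 drops to a single bond. At the saddle point three of the named atoms, C7, C1 and H1, form a ring, and N4 lies outside it. The product has seven non-hydrogen atoms: C7 bears the methyl group, the former H1, C1 and N4, now an uncharged amino nitrogen with two hydrogens, and C1 is now a methylene carbon. Both barriers count from the separated molecules, at B3LYP-D3(BJ)/def2-SVP, with geometries and harmonic frequencies of that level, as ideal gases at 298.15 K and 1 atm each; in this class two molecules meet at the saddle point. A free energy of activation holds more than the electronic barrier: the changes in zero-point energy and thermal enthalpy, and the entropy change times minus the temperature. This step's barrier: 21.6 kcal/mol in electronic energy, 32.9 kcal/mol in free energy; the correction is +11.3 kcal/mol. Taken alone the entropy term amounts to +12.4 kcal/mol; joining two freely moving molecules into one unit at the saddle point trades translation and rotation for vibration. +9.3 kcal/mol is the median correction over 38 of the class's steps, and +7.8 kcal/mol to +10.6 kcal/mol holds four in five of them; the step told here lies over that range. With 9.3 kcal/mol added, the electronic barrier met the barrier in free energy within 1.5 kcal/mol in at least four of five counted steps; the same serves for a further step of the class. For this step the sum is 30.9 kcal/mol, the computed barrier 32.9 kcal/mol: a gap of 2.0 kcal/mol, outside the margin.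

How often such an estimate holds was counted on some computed cases of the class; for further cases it may hold less often.

With the geometries unchanged, a better level, ωB97M-V/def2-TZVP, gives this step an electronic barrier of 31.3 kcal/mol.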